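What can be read off the drawings before any number is asked for? In `CO[B:2](OC)[CH2:9][CH:3]=[CH2:6]` the boron B2 carries two methoxy groups and the methylene carbon C9; C9 is joined to C3, and C3 is doubly bonded to the terminal methylene C6. In `C[CH:4]=[O:1]` the carbonyl carbon C4 bears a methyl group and a hydrogen and is doubly bonded to O1. The product `CO[B:2](OC)[O:1][C@H:4](C)[CH2:6][CH:3]=[CH2:9]` tells which bonds must change. C6-C4 forms. B2-O1 forms. C9-B2 breaks. C3-C9 rises to a double bond, C6-C3 drops to a single bond, and O1-C4 drops to a single bond. The six reacting atoms close a ring at the transition state, and its shape is a chair.

What would one expect from these structures alone? The forecaster reasoned that the lone pair on O1 and the empty orbital on B2 are the best suited pair in the system, so the oxygen should lean toward boron at the outset. It reasoned that this contact would polarize the carbonyl group and make C4 open to attack by C6. The forecaster thought that C9-B2 would let go only as the new carbon-carbon bond builds up and the double bond of the allyl group migrates. The forecaster concluded that a boron-oxygen contact already under way beside a carbon-boron bond still holding should put the transition state midway. It pictured a passage over one saddle, and it expected no intermediate. The forecaster argued that the methoxy groups would temper the Lewis acidity of boron, so the barrier should be neither trivial nor forbidding.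

A sceptic needs conventions before numbers. For the energies, the level is B3LYP-D3(BJ)/def2-SVP in the gas phase and the energies are given in electronic energy, unless something else is named; a barrier is counted from the complex of the two partners. For the bonds, the charges are IAO charges and the bond orders are of Wiberg's kind, in the IAO basis.

Where does the top of the path lie, and where do the three bonds stand there? The calculation gives the following for the ring of six atoms: 49% into the stretch of the path in which the bonds change, the electronic energy at B3LYP-D3(BJ)/def2-SVP in the gas phase stands at 8.9 kcal/mol above the complex of the two partners; C6-C4 is 2.29 Å long (bond order 0.29), B2-O1 is 1.59 Å long (0.65), C9-B2 is 1.72 Å long (0.70).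

Is that place what was guessed? On the position, the blind forecast that the transition state would be central does not hold: judged by how far the bond changes have come, the transition state is early.

How high is the climb? The calculation gives a barrier of 8.9 kcal/mol in electronic energy above the complex of the two partners at B3LYP-D3(BJ)/def2-SVP in the gas phase. With the second functional on the same geometry it gives a barrier of 11.9 kcal/mol in electronic energy above the complex of the two partners at ωB97M-V/def2-TZVP//B3LYP-D3(BJ)/def2-SVP in the gas phase. On the height, the blind forecast of 15.0 kcal/mol for the barrier in electronic energy above the complex of the two partners at B3LYP-D3(BJ)/def2-SVP in the gas phase came out 6.1 kcal/mol too high.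

What remains to be asked beyond the saddle? The thing to look at next is the carbon-boron bond beside the two new bonds, and the energy that goes with them. According to the calculation, 74% into the stretch of the path in which the bonds change, the electronic energy at B3LYP-D3(BJ)/def2-SVP in the gas phase stands at -3.4 kcal/mol above the complex of the two partners; C6-C4 is 1.81 Å long (bond order 0.77), B2-O1 is 1.45 Å long (0.91), C9-B2 is 1.96 Å long (0.36).

Do the boron-oxygen and the carbon-boron bond change one after the other? On the sequence, the blind forecast that B2-O1 would change before C9-B2 along the path holds: along the path C9-B2 lags behind B2-O1.

Is there any stop on the way? On the shape of the path, the forecast that the path would run in one stage holds: the path runs in one stage.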